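`C/[CH:1]=[CH:9]/[CH:5]=[C:2](/F)[CH3:8]`

A: Two bonds have to be dealt with, H8-C1 to be made and H8-C8 to be broken, in this step: `C/[CH:1]=[CH:9]/[CH:5]=[C:2](/F)[CH3:8]>>C[CH2:1]/[CH:9]=[CH:5]\[C:2](F)=[CH2:8]`.

B: Where does H8 start, and where does it end up?

A: It starts on the methyl carbon C8, which is bonded to C2, the carbon that carries the fluorine. It ends on C1, at the other end of the chain C2, C5, C9, C1. C1 also carries the second methyl group.

B: And the double bonds as drawn?

A: C9-C1 drops to a single bond, and so does C2-C5. C5-C9 rises to a double bond, and so does C8-C2. As drawn, from left to right, this step is a [1,5]-sigmatropic hydrogen shift.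

B: On which structures do the energies stand?

A: The saddle point and the minima on both sides were optimised at B3LYP-D3(BJ)/def2-SVP. Every other level is a single point on those geometries.

B: Then two questions are open. How high is the barrier for moving H8, and how far does the number differ from level to level?

A: Unless something else is named, an energy here is an electronic energy at B3LYP-D3(BJ)/def2-SVP in the gas phase and a barrier is counted from the reactant at its lowest located minimum. For the passage of H8 from C8 to C1, the calculation gives a barrier of 39.5 kcal/mol in electronic energy above the reactant at its lowest located minimum at B3LYP-D3(BJ)/def2-SVP in the gas phase.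

B: And the step as a whole, from reactant to product?

A: It carries a reaction energy that comes to 5.0 kcal/mol in electronic energy between the reactant and the product, each at its lowest located minimum at B3LYP-D3(BJ)/def2-SVP in the gas phase.

B: And the other levels, name by name?

A: On those geometries, the calculation yields a barrier of 41.1 kcal/mol in electronic energy above the reactant at its lowest located minimum at B3LYP/def2-SVP//B3LYP-D3(BJ)/def2-SVP in the gas phase. For the whole step it has a reaction energy that comes to 5.7 kcal/mol in electronic energy between the reactant and the product, each at its lowest located minimum at B3LYP/def2-SVP//B3LYP-D3(BJ)/def2-SVP in the gas phase. With B3LYP-D3(BJ)/def2-SVP as the reference, B3LYP/def2-SVP//B3LYP-D3(BJ)/def2-SVP gives a barrier, counted from the reactant at its lowest located minimum, that is 1.6 kcal/mol higher, in electronic energy in the gas phase.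

B: And with the other basis set?

A: Here we have a barrier of 42.4 kcal/mol in electronic energy above the reactant at its lowest located minimum at B3LYP/6-31G(d)//B3LYP-D3(BJ)/def2-SVP in the gas phase. The product side comes in with a reaction energy that comes to 5.7 kcal/mol in electronic energy between the reactant and the product, each at its lowest located minimum at B3LYP/6-31G(d)//B3LYP-D3(BJ)/def2-SVP in the gas phase. With B3LYP-D3(BJ)/def2-SVP as the reference, B3LYP/6-31G(d)//B3LYP-D3(BJ)/def2-SVP gives a barrier, counted from the reactant at its lowest located minimum, that is 2.9 kcal/mol higher, in electronic energy in the gas phase.

B: Which name comes next?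

A: On the same geometries, we arrive at a barrier of 40.8 kcal/mol in electronic energy above the reactant at its lowest located minimum at B3LYP-D3(BJ)/6-31G(d)//B3LYP-D3(BJ)/def2-SVP in the gas phase. Reactant and product stand apart by a reaction energy that comes to 5.0 kcal/mol in electronic energy between the reactant and the product, each at its lowest located minimum at B3LYP-D3(BJ)/6-31G(d)//B3LYP-D3(BJ)/def2-SVP in the gas phase. With B3LYP-D3(BJ)/def2-SVP as the reference, B3LYP-D3(BJ)/6-31G(d)//B3LYP-D3(BJ)/def2-SVP gives a barrier, counted from the reactant at its lowest located minimum, that is 1.3 kcal/mol higher, in electronic energy in the gas phase.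

B: Two names remain. Which is the first of them?

A: On the same geometries, the calculation arrives at a barrier of 42.3 kcal/mol in electronic energy above the reactant at its lowest located minimum at M06-2X/6-311+G(d,p)//B3LYP-D3(BJ)/def2-SVP in the gas phase. The whole step carries a reaction energy that comes to 5.1 kcal/mol in electronic energy between the reactant and the product, each at its lowest located minimum at M06-2X/6-311+G(d,p)//B3LYP-D3(BJ)/def2-SVP in the gas phase. With B3LYP-D3(BJ)/def2-SVP as the reference, M06-2X/6-311+G(d,p)//B3LYP-D3(BJ)/def2-SVP gives a barrier, counted from the reactant at its lowest located minimum, that is 2.8 kcal/mol higher, in electronic energy in the gas phase.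

B: And the last name?

A: On those geometries, it comes out at a barrier of 41.1 kcal/mol in electronic energy above the reactant at its lowest located minimum at ωB97X-D/def2-SVP//B3LYP-D3(BJ)/def2-SVP in the gas phase. For the whole step we have a reaction energy that comes to 5.1 kcal/mol in electronic energy between the reactant and the product, each at its lowest located minimum at ωB97X-D/def2-SVP//B3LYP-D3(BJ)/def2-SVP in the gas phase. With B3LYP-D3(BJ)/def2-SVP as the reference, ωB97X-D/def2-SVP//B3LYP-D3(BJ)/def2-SVP gives a barrier, counted from the reactant at its lowest located minimum, that is 1.6 kcal/mol higher, in electronic energy in the gas phase.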